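Groups at the reacting atoms, as drawn in `C[Si](C)(C)C/C=[C:7]1/[CH2:6][C:3](=O)[O:1]1>>C[Si](C)(C)CC=[C:7]=[CH2:6].O=[C:3]=[O:1]`: C6 is a ring methylene bonded to the carbonyl carbon C3 and to C7, and C7 carries an exocyclic double bond to an unlabelled carbon that bears one hydrogen and a trimethylsilylmethyl group.

The step drawn here, read from left to right, is a loss of carbon dioxide from a 4-alkylidene beta-lactone to an allene.

Left side, one molecule: a four-membered lactone with an exocyclic alkene. O1 is the ring oxygen, bonded to C3 and to C7, and C3 also holds the unlabelled carbonyl oxygen. C3 and C7 carry no hydrogen, while C6 carries two.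

Right side, two molecules. One is the allene, a chain of three carbons joined by two double bonds: C6 as the methylene end, C7 in the middle, and the unlabelled carbon with its trimethylsilylmethyl group at the other end. The other is carbon dioxide, with C3 between O1 and the unlabelled oxygen.

Bonds that are gone: C6-C3 breaks and O1-C7 breaks. No pair of atoms gets a bond it lacked on the left. Instead, C6-C7 rises to a double bond and C3-O1 rises to a double bond.

Reaction energies are differences between the separate, relaxed molecules of the two sides; all energies are electronic energies in the gas phase; both levels are run on one set of geometries, from B3LYP-D3(BJ)/def2-SVP.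

The reaction energy of this step is -1.1 kcal/mol at B3LYP/def2-SVP, 2.3 kcal/mol at B3LYP-D3(BJ)/def2-SVP, a shift of +3.4 kcal/mol; the two levels give the reaction energy opposite signs.

Over 60 counted steps of this class, shifts run from +2.9 kcal/mol to +4.5 kcal/mol in eight cases of ten, with a median of +3.3 kcal/mol; this step, one of those counted, lies inside that span.

For a further step of this class, add 3.3 kcal/mol to its reaction energy at B3LYP/def2-SVP to estimate the one at B3LYP-D3(BJ)/def2-SVP; the margin is 1.2 kcal/mol, that span's farthest reach from its median; it is the shift's spread that the margin measures: how near either level comes to the true value is another matter.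

On this step: -1.1 kcal/mol plus 3.3 kcal/mol gives 2.2 kcal/mol; the value computed at B3LYP-D3(BJ)/def2-SVP is 2.3 kcal/mol, a gap of 0.1 kcal/mol, inside the margin.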